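A: The forecaster thought of a radical and a ring on seeing these structures. Here is the step: `c12C/C(=C/CC3C(C(NC=O)=CC(C=3OC)=O)=O)C(=O)c2[c:2](O)[cH:5][c:9](c1Cl)O.[CH3:4]>>C1(C(=C(C(C(NC=O)=C1)=O)C/C=C1\C(C2C(=C([C:9]([C@@H:5]([CH3:4])[C:2]=2O)O)Cl)C1)=O)OC)=O`.

B: What changes in the drawing?

A: In kind, the step is an attack of a small carbon radical at a ring carbon of a six-membered aromatic ring.

A: C5 bears the only hydrogen of that ring and stands between C9 and C2, each of which carries a hydroxyl group. C5-C4 forms, and in the product C9-C5 and C5-C2 are drawn as single bonds.

B: And the balance of the step?

A: The forecaster reasoned that the ring would give up its aromatic stabilisation. It reasoned that the new carbon-carbon bond would more than repay this, and it expected the step to release energy.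

B: The groups on the ring?

A: The hydroxyl groups on C2 and C9 were expected to donate lone-pair density to spin-bearing sites for a small stabilisation. The forecaster judged that the acyl group would help little by delocalisation. The chlorine was thought to be remote. The forecaster concluded that these effects should lower the intrinsic barrier only slightly from that of a simple arene.

B: How would that become a free energy?

A: The forecaster assumed that bringing two separate species together would cost free energy through lost translational and rotational entropy. It expected new soft modes to offset part of that cost. The barrier should then be the electronic climb plus the remaining cost.

B: And the shape at the top?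

A: The forecaster pictured an early transition state with the methyl group nearly planar. It expected the forming C5-C4 bond to be long.

B: Now the calculation. How high is the step?

A: One convention comes in: the zero is the isolated molecules, with gas-phase free energy (low modes treated after Grimme, 298 K, 1 atm). Behind the structures and energies stands a neural network potential named OrbMol v2. The calculation gives a 19.8 kcal/mol barrier. The blind forecast of 16.0 kcal/mol for the barrier came out 3.8 kcal/mol too low. A single starting conformer underlies the barrier.

B: And the two sides of the step?

A: This step has a reaction energy of -3.5 kcal/mol, between the separate, relaxed molecules of the two sides.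

B: What of the ring bonds at C5?

A: The calculation returns C9-C5 measuring 1.39 Å at the reactant end, then C9-C5 at 1.42 Å at the saddle, then C9-C5 at 1.51 Å at the product end of the path. The other ring bond at C5 has C5-C2 at 1.39 Å at the path's reactant end, then C5-C2 at 1.41 Å at the saddle point, then C5-C2 at 1.50 Å at the product end.

B: And the bond between C5 and the methyl carbon?

A: The optimised structures carry C5-C4 at 1.54 Å at the path's end and C5-C4 at 2.15 Å in the transition state. The guess of 2.30 Å for C5-C4 turned out 0.15 Å too long. The potential mimics ωB97M-V with def2-TZVPD. The energy of the separated reactants was raised by four tenths of a kcal/mol, a correction fitted to DFT on like steps.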